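The forecaster pictured an acetyl group walking from carbon to nitrogen across a hydrazine unit. What has to be known before that thought can be weighed? The structures come first. The reactant is `C[C:4](=O)[C:5](C)(O)[NH:7][NH2:3]`. Its carbonyl carbon C4 is joined to C5, a carbon that also bears a methyl group, a hydroxyl group and the nitrogen N7. N7 is joined in turn to the terminal amino nitrogen N3. The products are `C[C:4](=O)[NH2:3]` and `[H]/[N:7]=[C:5](\C)O`. Reading one side against the other, C4-N3 forms, C5-C4 breaks, N7-N3 breaks, and C5-N7 rises to a double bond. The reacting atoms C4, C5, N7 and N3 form a ring of four atoms at the transition state.

How high should the climb be? The forecaster reasoned that the carbonyl carbon would accept the lone pair of N3 readily. It reasoned that the hydroxyl group and the nitrogen on C5 should ease the departure of that carbon. Against this, the forecaster judged the bond between the two nitrogens to be sturdier than a peroxide bond, and it thought that a ring of four atoms would be costly. The forecaster expected the products to be very stable, so that the barrier should stay clear of the extreme.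

What of the geometry? The forecaster thought that the attack of N3 on C4 would start the sequence, so that the new bond should already be far along at the top. The forecaster expected the bond between the nitrogens to be stretched only moderately, since it thought that this cleavage would trail the bond making. With making under way and breaking partly done, the forecaster concluded that the transition state should be central.

Now the calculation, beginning with the new bond. How close has N3 come to C4? The optimised saddle point has C4-N3 measuring 1.56 Å at the transition state, and in the amide the same contact ends as C4-N3 measuring 1.35 Å at the product end of the path. The blind forecast of 1.95 Å for C4-N3 at the transition state is 0.39 Å longer than the calculated value.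

The next thing to know is the stretch between the nitrogens. The starting value is N7-N3 measuring 1.46 Å at the reactant end of the path, and at the top of the path the geometry shows N7-N3 measuring 1.94 Å at the transition state. On this distance, the forecast of 1.75 Å for N7-N3 is 0.19 Å shorter than the calculated value.

The third bond of the ring is C5-C4. It goes from C5-C4 measuring 1.56 Å at the reactant end of the path to C5-C4 measuring 1.78 Å at the transition state.

Lengths alone do not say how far each bond has changed; for that a measure is needed, and the charges are IAO charges and the bond orders are of Wiberg's kind, in the IAO basis, at B3LYP-D3(BJ)/def2-SVP. By this measure C4-N3 has covered 63% of the way to its product bond order at the transition state, while C5-C4 has covered 34% of the way to its product bond order. For the third bond, N7-N3 has covered 47% of the way to its product bond order. The surviving bond appears as C5-N7 with a bond order of 1.19. As for the sequence, along the path C4-N3 changes before C5-C4, and the path runs in one stage. Where on the path does the saddle point then stand? On average the three forming and breaking bonds stand at 48% of their change in bond order at the transition state. The blind forecast that the transition state would be central holds: the transition state is central.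

What remains is the energy, and its convention must be fixed beforehand: what follows is electronic energy at ωB97M-V/def2-TZVP on geometries from B3LYP-D3(BJ)/def2-SVP in the gas phase wherever nothing else is named, with each barrier counted from the minimum at the reactant end of the path. Between the two ends the computation yields a reaction energy in electronic energy between the minima at the two ends of the path at ωB97M-V/def2-TZVP//B3LYP-D3(BJ)/def2-SVP in the gas phase that comes to -39.6 kcal/mol. How high is the top? The climb comes out as a barrier in electronic energy above the minimum at the reactant end of the path at ωB97M-V/def2-TZVP//B3LYP-D3(BJ)/def2-SVP in the gas phase that comes to 60.6 kcal/mol. Against that value, the blind forecast of 42.0 kcal/mol for the barrier in electronic energy above the minimum at the reactant end of the path at ωB97M-V/def2-TZVP//B3LYP-D3(BJ)/def2-SVP in the gas phase lies 18.6 kcal/mol under the calculated value.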